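`CC[C:6]1=[CH:3][CH:9]=[CH:7]C1.CCC[CH:4]=[O:2]`

All four members join a substituted cyclopentadiene to butanal, and the one thing that varies is the group on C6, a reacting atom of the diene. With the ethyl member as the example, the reaction as drawn is `CC[C:6]1=[CH:3][CH:9]=[CH:7]C1.CCC[CH:4]=[O:2]>>CCC[C@H:4]1[C@@H:7]2C[C@@:6](CC)([CH:3]=[CH:9]2)[O:2]1`. The diene `CC[C:6]1=[CH:3][CH:9]=[CH:7]C1` carries its ethyl group directly on C6. C6 is double-bonded to C3, C3 is joined to C9, C9 is double-bonded to C7, and a methylene group links C7 back to C6, closing a five-membered ring. The aldehyde `CCC[CH:4]=[O:2]` has a propyl chain and a hydrogen on C4, and C4 is double-bonded to O2.

Two bonds form, C7-C4 and C6-O2, and the reacting atoms C6, C3, C9, C7, C4 and O2 make up a ring of six atoms at the transition state. As drawn, C9-C3 rises to a double bond, while C7-C9, C3-C6 and C4-O2 each drop to a single bond. In the product `CCC[C@@H:4]1[O:2][C@:6]2(CC)[CH:3]=[CH:9][C@H:7]1C2` the methylene group still bridges C6 and C7, and C6 now bears O2 beside its ethyl group.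

The other three members differ in the group on C6 alone: the chloro member starts from `Cl[C:6]1=[CH:3][CH:9]=[CH:7]C1`, the methoxy member from `CO[C:6]1=[CH:3][CH:9]=[CH:7]C1` and the methyl member from `C[C:6]1=[CH:3][CH:9]=[CH:7]C1`. By the atom bound to C6 they fall into three sets: carbon in the ethyl and methyl members, oxygen in the methoxy member, chlorine in the chloro member. In every member the varied group stands on the atom that takes O2, with C3 and C9 between it and C7 along the diene chain. C7, which takes C4, carries no varied group, and the aldehyde is the same throughout.

The forecaster reasoned that the carbonyl group would be the electron-poor partner. It reasoned that a group feeding electron density into the diene should lower the barrier, and that a group drawing density away should raise it. The forecaster judged that the methoxy group should push density towards C7 and should assist C6 as its bond to oxygen forms. The forecaster expected that the methoxy member would have the lowest barrier by a clear margin. The forecaster thought that the ethyl and methyl groups would be weaker donors. It judged that ethyl would donate slightly better than methyl, and that the ethyl barrier would lie just under the methyl barrier. The forecaster expected that the chloro group would pull density out of the diene, and that the chloro member would have the highest barrier of the four.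

For the energies that come next, the level is ωB97M-V/def2-TZVP//B3LYP-D3(BJ)/def2-SVP in the gas phase, the energies are given in electronic energy and a barrier is counted from the separated molecules, unless something else is named. The blind forecast that the barriers would rise in the order the methoxy member, the ethyl member, the methyl member and the chloro member holds as far as the calculation tells them apart: in rising order of the barrier in electronic energy above the separated molecules at ωB97M-V/def2-TZVP//B3LYP-D3(BJ)/def2-SVP in the gas phase: the methoxy member, 15.2 kcal/mol; the methyl member, 18.2 kcal/mol, and the ethyl member, 18.5 kcal/mol, about the same; the chloro member, 20.9 kcal/mol. The series spans a range of 5.7 kcal/mol between the lowest and the highest value of the barrier in electronic energy above the separated molecules at ωB97M-V/def2-TZVP//B3LYP-D3(BJ)/def2-SVP in the gas phase in the series.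

Which other quantity changes from member to member along with the barrier? The reaction energy comes next. In rising order of the reaction energy in electronic energy between the separate, relaxed molecules of the two sides at ωB97M-V/def2-TZVP//B3LYP-D3(BJ)/def2-SVP in the gas phase: the ethyl member, -13.2 kcal/mol, and the methyl member, -13.0 kcal/mol, and the methoxy member, -12.7 kcal/mol, and the chloro member, -12.3 kcal/mol, about the same.

A further place to look is the transition state itself, and there bond orders are Wiberg bond orders in the IAO basis, at B3LYP-D3(BJ)/def2-SVP. The transition state is central in all four members. Consider C6-O2, the new bond on the carbon that bears the varied group. In rising order of the length of C6-O2 at the transition state: the chloro member, 2.10 Å, and the ethyl member, 2.10 Å, and the methyl member, 2.11 Å, about the same; the methoxy member, 2.18 Å. Bond order views that bond from another side, and in rising order of the share of its change in bond order that C6-O2 has made at the transition state: the methoxy member, 26%; the chloro member, 33%, and the methyl member, 33%, and the ethyl member, 34%, about the same.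

At the other reacting end of the diene stands C7-C4. C7-C4 has made 54% of its change in bond order at the transition state of the ethyl member, and C7-C4 has made 54% of its change in bond order at the transition state of the methyl member. Turning to the chloro and methoxy groups, C7-C4 has made 55% of its change in bond order at the transition state of the chloro member, and C7-C4 has made 55% of its change in bond order at the transition state of the methoxy member.

The two new bonds can also be read against each other within one member. At the transition state of the methoxy member, C7-C4 is further along than C6-O2, and at the transition state of the chloro member, C6-O2 is less advanced than C7-C4. For the two members with carbon on C6, at the transition state of the ethyl member, C7-C4 is further along than C6-O2, and at the transition state of the methyl member, C6-O2 is less advanced than C7-C4. Set side by side, on average the two forming bonds stand at 41% of their change in bond order at the transition state of the methoxy member, and on average the two forming bonds stand at 44% of their change in bond order at the transition state of the ethyl member.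

A last quantity is how evenly the bonds change at each transition state. In rising order of the synchronicity at the transition state: the methoxy member, 0.64; the chloro member, 0.75, and the methyl member, 0.76, and the ethyl member, 0.77, about the same.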